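`COC(=O)c1ccc([C:8]2=[CH:4][O:6][C:2]2(C)C)cc1>>COC(=O)c1ccc([C:8]([CH:4]=[O:6])=[C:2](C)C)cc1`

`C[C:2]1(C)[O:6][CH:4]=[C:8]1C#N>>C[C:2](C)=[C:8](C#N)[CH:4]=[O:6]`

One class holds both reactions shown: taken from left to right as drawn, either one is a four-electron ring opening of a 2H-oxete.

Both reactions share one core. On each left-hand side stands a four-membered ring with one oxygen in it. Going round the ring, its atoms are C2, O6, C4 and C8, with two methyl groups on C2, a hydrogen on C4 and a double bond between C4 and C8. On each right-hand side that ring is gone and an open chain stands in its place: an aldehyde, with C4 as the carbonyl carbon and O6 as the carbonyl oxygen, joined through C4 to C8, and C8 doubly bonded to C2. The bond changes are the same in both members. O6-C2 breaks. C4-O6 rises to a double bond, C8-C2 rises to a double bond, and C4-C8 drops to a single bond. No pair of atoms is joined on the right-hand side that is unjoined on the left-hand side.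

The one group that is changed is the group on C8. In the 4-(methoxycarbonyl)phenyl member it is a benzene ring joined to C8 through one ring carbon, with the methyl ester on the ring carbon opposite that attachment. In the cyano member it is a cyano group, joined to C8 through its carbon. On both sides of each reaction the group stands directly on C8, an atom whose bonds change. The ester of the 4-(methoxycarbonyl)phenyl member lies further off, across the benzene ring.

One definition serves both members: right-hand side less left-hand side, taken between the reactant and the product, each at its lowest located minimum; lower means further towards the negative; at 1.0 kcal/mol or less apart, two reaction energies are too close to call; neither kind of energy has structures of its own: structures and harmonic frequencies are those of B3LYP-D3(BJ)/def2-SVP; neither the level nor the medium changes: each number is a reaction energy at B3LYP-D3(BJ)/def2-SVP in the gas phase; the zero-point-corrected energy of a molecule is its electronic energy together with what its harmonic vibrations hold at absolute zero.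

In electronic energy the 4-(methoxycarbonyl)phenyl member shows a reaction energy of -18.2 kcal/mol, the cyano member one of -22.1 kcal/mol: a difference of 3.9 kcal/mol, and the cyano member lies lower.

In the zero-point-corrected energy the reaction energy of the 4-(methoxycarbonyl)phenyl member is -19.0 kcal/mol and that of the cyano member -23.2 kcal/mol; the difference comes to 4.2 kcal/mol, and the lower value belongs to the cyano member.

The difference, the cyano member's reaction energy less the 4-(methoxycarbonyl)phenyl member's, is what a formal exchange would cost or give: the cyano member's reaction forwards together with the 4-(methoxycarbonyl)phenyl member's backwards.

The shifts from electronic energy to the zero-point-corrected energy are -0.8 kcal/mol (the 4-(methoxycarbonyl)phenyl member) and -1.1 kcal/mol (the cyano member); the difference between the two changes by 0.3 kcal/mol, from -3.9 kcal/mol to -4.2 kcal/mol.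

In this class, where 368 pairs of 264 reactions are counted, this change of the kind of energy shifts a reaction energy by 0.5 kcal/mol and the difference within a pair by 0.1 kcal/mol, median sizes; in eight pairs out of ten the difference changes by at most 0.3 kcal/mol; for the 303 pairs that can be ranked in electronic energy, the ranking in the zero-point-corrected energy is the same in 298, reversed in none and too close to call in 5; that count includes this pair.

If the pair is a new one of this class, no correction is applied: the difference in electronic energy is taken over in the zero-point-corrected energy, and eight times out of ten that misses by 0.3 kcal/mol or less; the ranking is kept in 298 of 303 ranked pairs; the 0.1 kcal/mol of a difference compares with 0.5 kcal/mol for a reaction energy on its own: at least double; what is measured is the change of the kind of energy, not the error of the harmonic treatment.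

Held against that rule, this pair's difference changes by 0.3 kcal/mol, within the rule's 0.3 kcal/mol; the ranking is the same both times: the cyano member lies lower in electronic energy and in the zero-point-corrected energy.

How often such an estimate holds was counted on some computed cases of the class; for further cases it may hold less often.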